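Start with the drawing, `n1c2c(c(NC[C@H]3C(C)(C[N:7](CC=C)CC3)C)cc1)ccc(c2)Cl.C([CH2:6][Cl:3])(NC)=O>>C=CC[N@+:7]1([CH2:6]C(=O)NC)CC[C@@H](CNc2ccnc3cc(Cl)ccc23)C(C)(C)C1.[Cl-:3]`, and look at what sits around the reacting atoms. The substrate has a six-membered ring with one nitrogen and a dimethyl carbon in it. A methylene arm on that ring runs through a secondary amine to a chlorinated quinoline. N7 is the ring nitrogen. It bears three carbons: an allyl group and two ring methylenes, and one of those methylenes joins the dimethyl carbon. C6 is the methylene of the chloroacetamide. It bears Cl3 and the amide carbonyl, and the amide nitrogen carries one hydrogen and a methyl group. Two bonds change: N7-C6 forms and C6-Cl3 breaks. In the product N7 bears four carbons and a formal positive charge, and Cl3 is a chloride ion.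

As drawn, the step is a displacement of halide from an alkyl halide by a tertiary amine.

The forecaster reasoned that two neutral partners must separate charge with only the molecules themselves to stabilise it. It reasoned that the carbonyl next to C6 should activate that carbon. The forecaster argued that a tertiary amine should be a good nucleophile and that the new quaternary centre at N7 should cost some energy. The forecaster concluded that these effects should partly offset each other in the barrier. It judged that the carbonyl and the encumbered N7 should keep N7-C6 somewhat long at the saddle point. It expected a stretched C6-Cl3 there because the departing chlorine would need ionic character.

At the saddle point the calculation shows lengths of 2.03 Å for N7-C6 and 2.33 Å for C6-Cl3 at the transition state. For comparison, the optimised structures have C6-Cl3 of length 1.79 Å at the path's reactant end and N7-C6 measuring 1.51 Å in the path's last minimum. The blind forecast of 2.05 Å for N7-C6 in the transition state was 0.02 Å too long. As for the bond to chlorine, the forecast of 2.35 Å for C6-Cl3 turned out 0.02 Å too long.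

How far has each bond changed at the saddle point? For that question, GFN2-xTB provided charges and Wiberg bond orders. The calculation assigns a bond order of 0.37 for N7-C6 in the transition structure, alongside a bond order of 0.48 for C6-Cl3.

How high is this step? Barriers start from the complex of both partners, in gas-phase free energy (Grimme's treatment of low modes, 1 atm and 298 K), except where stated. The source of both geometries and energies is a neural network potential, OrbMol v2. This step has a barrier that comes to 35.7 kcal/mol. The blind guess of 22.0 kcal/mol for the barrier ended up 13.7 kcal/mol too low. The path started from a single initial conformer. The potential approximates ωB97M-V/def2-TZVPD.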